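`C[C:7]([CH3:1])=[CH:8][N-:6][N+:10]#[C:3]c1cccc(Cl)c1`

Two methyl groups are bonded to C7 and a meta-chlorophenyl group to C3 in the reaction as drawn, `C[C:7]([CH3:1])=[CH:8][N-:6][N+:10]#[C:3]c1cccc(Cl)c1>>C[C:7](=[CH2:1])/[CH:8]=[N:6]\[N:10]=[CH:3]\c1cccc(Cl)c1`. As drawn, from left to right, this step is a [1,6] shift of hydrogen from a methyl group, cis to the dipole on the far carbon of the vinyl group, to the nitrile carbon of an N-vinyl nitrile imine, giving an azine. This shift is one of two rival steps of this nitrile imine, and this calculation does not show it to beat the other, ring closure to a 4H-pyrazole. The reactant is a chain of atoms running from C7 through C8, N6 and N10 to C3. C7 carries the methyl carbon C1, which holds H1 and two other hydrogens. C7 is doubly bonded to C8, and C8 bears one hydrogen and a single bond to N6. N6 carries the formal negative charge and N10 the formal positive charge, with N10 triply bonded to C3, which bears no hydrogen. H1-C1 breaks and H1-C3 forms. In the same step, C1-C7 rises to a double bond, C8-N6 rises to a double bond, C7-C8 drops to a single bond, and N10-C3 drops from a triple to a double bond. The product bears no formal charges: C1 is a methylene end on C7, and C3 bears the former H1 beside the chlorophenyl ring. Both barriers are electronic energies in the gas phase, counted from the reactant at its lowest located minimum, on geometries from B3LYP-D3(BJ)/def2-SVP. Between M06-2X/def2-TZVP and ωB97M-V/def2-TZVP this step's barrier moves by -3.6 kcal/mol: from 29.0 kcal/mol to 25.4 kcal/mol. Computed alike, 99 steps of its class show a median move of -1.9 kcal/mol; the middle eight tenths reach from -3.8 kcal/mol to -1.4 kcal/mol: this step lies inside that span. Take what M06-2X/def2-TZVP gives for the barrier of a next step computed alike, add the class's median, and the result estimates the ωB97M-V/def2-TZVP barrier within an allowance of 1.9 kcal/mol: it held in eight of ten or more of these steps. The bare distance between this step's two barriers is 3.6 kcal/mol; the sum comes to 27.1 kcal/mol with the median, 1.7 kcal/mol away: within the allowance. This step is not among the 99 steps counted.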